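The bonds to be made and broken can be read from the reaction as drawn, `COC(=O)[C:1]1=[C:8](c2cccc(Cl)c2)[CH2:5][O:7][C:6](=O)[CH2:2]1>>COC(=O)[C:1]([C:8](c1cccc(Cl)c1)=[CH2:5])=[CH2:2].O=[C:6]=[O:7]`.

As drawn, from left to right, this step is a retro-hetero-Diels-Alder loss of carbon dioxide from a 3,6-dihydro-2-pyranone to a diene.

The left side is one molecule, a six-membered ring with one oxygen atom and one carbonyl carbon among its members. The right side is two molecules: an open-chain diene bearing a methyl ester group and a meta-chlorophenyl group, and carbon dioxide. Two ring bonds break. C2-C6 is the carbon-carbon single bond between the methylene carbon C2 and the carbonyl carbon C6. C5-O7 is the carbon-oxygen single bond between the methylene carbon C5 and the ring oxygen O7. Cutting these two bonds divides the ring into a chain of four carbons, C2, C1, C8 and C5, and a unit of one carbon and two oxygens, C6 and O7 with the carbonyl oxygen on C6. In the chain, C2-C1 rises to a double bond and C8-C5 rises to a double bond. C1-C8, the ring's carbon-carbon double bond, drops to a single bond. In the smaller unit, O7-C6 rises to a double bond, and C6 then carries a double bond to each of its two oxygens. The methyl ester group stands on C1 and the meta-chlorophenyl group on C8, the two inner carbons of the diene. C2 and C5 are the diene's two methylene ends.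

For both reaction energies the reactant side's energy is taken off the product side's: a difference between the separate, relaxed molecules of the two sides; geometries, harmonic frequencies and energies are all computed at B3LYP-D3(BJ)/def2-SVP in the gas phase; in this class one molecule becomes two.

This step's reaction energy is 3.6 kcal/mol in electronic energy and 0.1 kcal/mol with zero-point energy: a correction of -3.5 kcal/mol.

Splitting one molecule into two turns some vibrations into free motion; each vibration holds zero-point energy even at absolute zero, and the product side carries less of that energy.

Whatever the class, over 8,144 computed steps in which one molecule becomes two, the largest with 24 non-hydrogen atoms, the middle one of the corrections is -3.8 kcal/mol; four in five stay between -5.0 kcal/mol and -2.4 kcal/mol; a step of an unknown class can go by this: take 3.8 kcal/mol off its electronic reaction energy, give or take 1.4 kcal/mol.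

For the 492 steps counted in this class alone the correction has a median of -3.6 kcal/mol and spans -3.9 kcal/mol to -3.3 kcal/mol in four cases of five; this step's own correction lies inside that range.

Knowing the class sharpens the estimate: take 3.6 kcal/mol off the electronic reaction energy of a further step to reach the one with zero-point energy, margin 0.3 kcal/mol, as far as that range reaches from the median; a margin here is on the correction alone, not on the reaction energy's own accuracy.

For this step the coarser estimate is -0.2 kcal/mol, the computed value 0.1 kcal/mol: 0.3 kcal/mol away, inside the coarser rule's margin of 1.4 kcal/mol.

With the class's median instead, 3.6 kcal/mol less 3.6 kcal/mol makes 0.0 kcal/mol, 0.1 kcal/mol away from the computed 0.1 kcal/mol, inside the class's margin of 0.3 kcal/mol; here the class's rule comes nearer.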